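Note to self, start with the groups at the reacting atoms, as drawn in `COc1ccc([C:1]2=[CH:6][C:7](=O)[C@H:5]2C#N)cc1>>COc1ccc(/[C:1]([CH:6]=[C:7]=O)=[CH:5]\C#N)cc1`. A para-methoxyphenyl group sits on C1, a cyano group and one hydrogen sit on C5, C6 carries one hydrogen, and C7 carries the carbonyl oxygen.

As drawn, from left to right, this step is an electrocyclic ring opening of a cyclobutenone to a vinylketene.

Reactant side: `COc1ccc([C:1]2=[CH:6][C:7](=O)[C@H:5]2C#N)cc1` has one four-membered ring of carbon atoms beside the aromatic ring. Walking round it, C1 is double-bonded to C6, C6 is singly bonded to C7, C7 is singly bonded to C5, and C5 closes back onto C1. C5 is the one stereocentre in the drawing. The carbonyl carbon C7 is the ring neighbour of the carbon bearing the cyano group, and the aryl-bearing C1 is the other neighbour of that same carbon.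

Product side: `COc1ccc(/[C:1]([CH:6]=[C:7]=O)=[CH:5]\C#N)cc1` is open at these atoms, with a chain where the four-membered ring stood. C1 carries the aryl group and two carbon arms, one to C5 and one to C6. The arm through C6 ends in the ketene unit, where C7 is double-bonded to both C6 and oxygen. The arm through C5 ends in the cyano group.

Now the bonds. C7-C5 breaks, and no bond between two atoms that were unconnected appears on the product side. C7-C6 rises to a double bond. C1-C5 rises to a double bond. C6-C1 drops to a single bond. The drawing fixes the new double bond with the cyano group on C5 cis to the aryl group on C1, and C5 is a stereocentre no longer.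

The comparison is of electronic energies in the gas phase; by reaction energy is meant the difference between the minima at the two ends of the path; only the level of the energy changes: the geometries are those of B3LYP-D3(BJ)/def2-SVP.

This step's reaction energy is -2.4 kcal/mol at B3LYP-D3(BJ)/def2-SVP and -4.4 kcal/mol at B3LYP-D3(BJ)/def2-TZVP; the shift is -2.0 kcal/mol.

Within the class, over 127 counted steps, the shift has its median at -1.7 kcal/mol; -2.2 kcal/mol to -1.0 kcal/mol holds eight of ten; this step, one of those counted, lies inside that span.

Given a further step of the class, take 1.7 kcal/mol off its reaction energy at B3LYP-D3(BJ)/def2-SVP to estimate the one at B3LYP-D3(BJ)/def2-TZVP, give or take 0.7 kcal/mol, that span's farthest reach from its median; the margin tells how well the one level can stand in for the other in this class, not how accurate either is.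

This step by the rule: -2.4 kcal/mol less 1.7 kcal/mol comes to -4.1 kcal/mol, where B3LYP-D3(BJ)/def2-TZVP gives -4.4 kcal/mol; the difference, 0.3 kcal/mol, is inside the margin.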